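`O=[C:3]1[CH2:8][CH:6]=[CH:4][C@H:2](C2CCCC2)[O:7]1>>O=[C:3]=[O:7].C1CCC(/[CH:2]=[CH:4]\[CH:6]=[CH2:8])C1`

`CC(C)(C)[C@@H:2]1[CH:4]=[CH:6][CH2:8][C:3](=O)[O:7]1>>CC(C)(C)/[CH:2]=[CH:4]\[CH:6]=[CH2:8].O=[C:3]=[O:7]`

The two reactions shown share their class: either one, taken from left to right as drawn, is a retro-hetero-Diels-Alder loss of carbon dioxide from a 3,6-dihydro-2-pyranone to a diene.

Just one thing differs between the two reactions: the group on C2, a cyclopentyl ring in the cyclopentyl member and a tert-butyl group in the tert-butyl member. On the left-hand side of each member stands one molecule, a six-membered ring of C2, O7, C3, C8, C6 and C4, with C3 as its carbonyl carbon, C8 as a methylene and a carbon-carbon double bond between C4 and C6. On the right-hand side stand two molecules: carbon dioxide, holding C3 and O7, and an open-chain diene, C2, C4, C6, C8. Both members change the same bonds. Two bonds break, C8-C3 and C2-O7, and no ring is left among the labelled atoms. C4-C2 rises to a double bond. C8-C6 rises to a double bond. O7-C3 rises to a double bond. C6-C4 drops to a single bond. Now the group: on the left-hand side it stands directly on C2, the ring atom whose bond to O7 breaks. On the right-hand side it stands on C2 again, the diene end opposite C8. None of the group's own bonds is among those that change.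

Reaction energies are ranked with their signs, the more negative being the lower, and not ranked at 1.0 kcal/mol or less apart; only the kind of energy changes; level and medium stay B3LYP-D3(BJ)/def2-SVP and the gas phase; either member's reaction energy is a difference between the separate, relaxed molecules of the two sides: right-hand side less left-hand side; neither kind of energy has structures of its own: structures and harmonic frequencies are those of B3LYP-D3(BJ)/def2-SVP; in the free energies the temperature is 298.15 K and each molecule is an ideal gas at 1 atm; two product molecules have more free motion than the one reactant had, and only the free energy counts that gain of entropy.

In electronic energy the reaction energy of the cyclopentyl member is 4.9 kcal/mol and that of the tert-butyl member 7.8 kcal/mol; the cyclopentyl member's reaction energy is the lower of the two, by 2.9 kcal/mol.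

In free energy, -11.3 kcal/mol is computed as the reaction energy of the cyclopentyl member, -7.2 kcal/mol as that of the tert-butyl member; the two differ by 4.1 kcal/mol, with the cyclopentyl member the lower.

The tert-butyl member's reaction energy less the cyclopentyl member's equals the energy of an exchange on paper, in which the tert-butyl member's reaction runs forwards and the cyclopentyl member's backwards.

The cyclopentyl member's reaction energy shifts by -16.2 kcal/mol between electronic energy and free energy; the tert-butyl member's shifts by -15.0 kcal/mol; the difference between the two changes by 1.2 kcal/mol, from +2.9 kcal/mol to +4.1 kcal/mol.

In this class, where 300 pairs of 247 reactions are counted, the median shift of a reaction energy is 14.4 kcal/mol in size, the median change of a difference 0.5 kcal/mol; eight in ten differences change by 1.2 kcal/mol or less; ranking is possible in electronic energy for 215 pairs: in free energy the ranking comes out the same in 176, opposite in 1, too close to call in 38; this pair was itself counted.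

If a further pair from the class is to be judged, estimate the difference in free energy by the one in electronic energy; eight times out of ten the two lie within 1.2 kcal/mol; in 176 of the 215 ranked pairs the lower member stays the same; the 0.5 kcal/mol of a difference compares with 14.4 kcal/mol for a reaction energy on its own: at least double; the counts compare one setting with the other and give no verdict on the harmonic treatment.

This pair's own difference changes by 1.2 kcal/mol between the two settings, within the rule's 1.2 kcal/mol; the cyclopentyl member stays the lower member, in electronic energy and in free energy.

How often such an estimate holds was counted on some computed cases of the class; for further cases it may hold less often.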